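The forecaster thought at once of a four-centre loss of molecular hydrogen. In the reactant `N[CH:7](/C=C/O)[OH:5]`, C7 carries an amino group, the enol chain, the hydrogen H7 and the hydroxyl oxygen O5, which in turn carries H5. On the product side stand `N[C:7](/C=C/O)=[O:5]` and `[H][H]`. Between these pictures C7-H7 breaks, O5-H5 breaks, H5-H7 forms, and C7-O5 rises to a double bond. The reacting atoms make a ring of four.

How high would the barrier be? The forecaster reasoned that two sigma bonds would have to be given up at once inside so small a ring, so that the barrier should be very high. It thought that the amino group and the enol chain would push electron density toward the hydrogen on C7 and make it more hydridic. It reasoned further that the amino group should stabilise the growing carbonyl, so that the barrier should come out below that of a plain alcohol.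

What would the transition state look like? The forecaster expected it to be late, since it pictured a carbonyl that would be largely in place there. It expected the bond from carbon to hydrogen to be stretched further than the bond from oxygen to hydrogen, since the hydridic hydrogen would have to reach toward the proton.

What does the geometry of the saddle point look like? The calculation gives H5-H7 at 1.26 Å and C7-H7 at 1.97 Å and O5-H5 at 1.11 Å at the transition state.

How far has each bond changed there? A word on terms comes before the answer: by bond order is meant the Wiberg bond order in the IAO basis, by charge the IAO charge, at B3LYP-D3(BJ)/def2-SVP on the data set's geometries. The calculation gives a C7-H7 bond order of 0.20 at the transition state and an O5-H5 bond order of 0.49. For the new bond it gives an H5-H7 bond order of 0.29, and for the carbonyl bond a C7-O5 bond order of 1.10. On the shares of change: C7-H7 has made 78% of its change in bond order, and O5-H5 has made 42% of its change in bond order. For the new bond, H5-H7 has made 28% of its change in bond order. Over the three, on average the three forming and breaking bonds stand at 50% of their change in bond order.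

Where does the charge sit in the ring? The calculation finds H7 with a charge of -0.45 e and H5 with a charge of 0.29 e. The two heavy atoms of the ring show C7 with a charge of 0.47 e and O5 with a charge of -0.58 e.

What are the energies? On the convention: what follows is electronic energy at B3LYP-D3/TZVP in the gas phase wherever nothing else is named, with each barrier counted from the reactant as the data set optimised it on its own. The energies are the RGD1 data set's own, at B3LYP-D3/TZVP; the set assigned the saddle point to this reaction with a trained classifier and reports no path followed from it at a DFT level; bond orders and charges are ours, at B3LYP-D3(BJ)/def2-SVP on the data set's geometries. For the forward step the calculation gives a barrier in electronic energy at B3LYP-D3/TZVP in the gas phase (above the reactant as the data set optimised it on its own) that comes to 66.7 kcal/mol. Between the two sides it gives a reaction energy in electronic energy at B3LYP-D3/TZVP in the gas phase (between the molecules of the two sides, each as the data set optimised it on its own) that comes to -1.6 kcal/mol. For the way back it gives a reverse barrier in electronic energy at B3LYP-D3/TZVP in the gas phase (above the separate products, each as the data set optimised it on its own) that comes to 68.3 kcal/mol.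

Now the verdicts, item by item. On the barrier: the blind forecast of 78.0 kcal/mol for the barrier in electronic energy at B3LYP-D3/TZVP in the gas phase (above the reactant as the data set optimised it on its own) lies 11.3 kcal/mol over the calculated value. On the position of the transition state: the blind forecast that the transition state would be late does not hold: this is a central transition state. On the bond from carbon to hydrogen: the blind forecast of 1.55 Å for C7-H7 at the transition state is 0.42 Å shorter than the calculated value. On the bond from oxygen to hydrogen: the forecast of 1.25 Å for O5-H5 is 0.14 Å longer than the calculated value and counts as a hit.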